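Look at what sits on the reacting atoms in the two drawn molecules. In `C[CH:8]=[C:9]=O`, C8 carries a methyl group and a hydrogen, and C9 is the carbonyl carbon, double-bonded to C8 and to its oxygen. In `O=[C:2]=[CH:6]Br`, C6 carries a bromine and a hydrogen, and C2 is the carbonyl carbon. What must happen to reach `C[C@H:8]1[C:2](=O)[C@H:6](Br)[C:9]1=O`? Each carbonyl carbon meets the substituted carbon of the other molecule. C8-C2 forms, and C9-C6 forms. C8-C9 drops to a single bond, and C6-C2 drops to a single bond. Both oxygens stay as carbonyl oxygens, on C9 and on C2. The drawn product has a four-membered ring of C8, C9, C6 and C2, with the methyl group on C8 and the bromine on C6.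

As drawn, from left to right, this step is a [2+2] cycloaddition of two ketenes to a cyclobutane-1,3-dione.

You now want two answers. How high is the barrier to this step? And how far does that number differ from level to level? The saddle point and the minima on both sides were optimised at B3LYP-D3(BJ)/def2-SVP. Two other levels, B3LYP/6-31G(d) and PBE0-D3(BJ)/def2-SVP, are single points on those geometries. The level is B3LYP-D3(BJ)/def2-SVP in the gas phase and the energies are given in electronic energy, unless something else is named; a barrier is counted from the separated molecules.

Take the shifts before the barriers. What does B3LYP/6-31G(d) do to the barrier? Here, in electronic energy in the gas phase, the change from B3LYP-D3(BJ)/def2-SVP to B3LYP/6-31G(d)//B3LYP-D3(BJ)/def2-SVP raises the barrier, counted from the separated molecules, by 3.5 kcal/mol. And PBE0-D3(BJ)/def2-SVP? Here, in electronic energy in the gas phase, the change from B3LYP-D3(BJ)/def2-SVP to PBE0-D3(BJ)/def2-SVP//B3LYP-D3(BJ)/def2-SVP lowers the barrier, counted from the separated molecules, by 3.2 kcal/mol.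

Now you can ask for the barriers themselves. In the calculation, with the saddle point and the minima on both sides kept as optimised at B3LYP-D3(BJ)/def2-SVP, the barrier in electronic energy above the separated molecules in the gas phase comes to 9.0 kcal/mol at B3LYP-D3(BJ)/def2-SVP, 12.5 kcal/mol at B3LYP/6-31G(d) and 5.8 kcal/mol at PBE0-D3(BJ)/def2-SVP.

What about the two ends of the step, the separate ketenes on the left and the drawn ring on the right? The calculation assigns the step a -31.6 kcal/mol reaction energy in electronic energy between the separate, relaxed molecules of the two sides at B3LYP-D3(BJ)/def2-SVP in the gas phase. Next stands a -28.4 kcal/mol reaction energy in electronic energy between the separate, relaxed molecules of the two sides at B3LYP/6-31G(d)//B3LYP-D3(BJ)/def2-SVP in the gas phase. Then comes a -38.9 kcal/mol reaction energy in electronic energy between the separate, relaxed molecules of the two sides at PBE0-D3(BJ)/def2-SVP//B3LYP-D3(BJ)/def2-SVP in the gas phase.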